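Groups on the reacting atoms, read straight off `C[S@:8](=O)[O:5][CH2:4][C:1](F)=[CH2:9]>>C[S:8](=O)([CH2:9][C:1](F)=[CH2:4])=[O:5]`: S8 carries a methyl group and an oxo oxygen, and C1 carries a fluorine. The step drawn here, read from left to right, is a [2,3] rearrangement of an allyl sulfinate to an allyl sulfone.

Left side, the sulfinate: O5 links S8 to the methylene C4, C4 is bonded to C1, and C1 is double-bonded to the methylene end C9. S8 is drawn as a stereocentre here. Right side, the sulfone: S8 carries two oxo oxygens, one of them O5, plus the methyl group and C9, and the drawing shows no stereocentre. C9 is now a methylene between S8 and C1, and C4 is the methylene end. New on the product side: C9-S8 forms. Gone from it: C4-O5 breaks. C1-C4 rises to a double bond, C9-C1 drops to a single bond, and O5-S8 rises to a double bond.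

One set of geometries, optimised at B3LYP-D3(BJ)/def2-SVP, serves both levels; each reaction energy is taken between the reactant and the product, each at its lowest located minimum; all energies are electronic energies in the gas phase. At B3LYP-D3(BJ)/def2-SVP this step's reaction energy is 3.8 kcal/mol; at B3LYP-D3(BJ)/def2-TZVP it is -11.8 kcal/mol: the reaction energy shifts by -15.6 kcal/mol; the reaction energy's sign turns between the two levels. In this class, with 98 steps counted, shifts run from -15.4 kcal/mol to -12.7 kcal/mol in eight cases of ten, with a median of -14.5 kcal/mol; among those counted, this step lies under that span. With a further step of this class in hand, the estimate of the reaction energy at B3LYP-D3(BJ)/def2-TZVP is the value at B3LYP-D3(BJ)/def2-SVP less 14.5 kcal/mol, allowing 1.8 kcal/mol (how far that span reaches from its median); the margin is on the shift between the two levels alone, not on how accurate either level is. This step by the rule: 3.8 kcal/mol less 14.5 kcal/mol comes to -10.7 kcal/mol; the value computed at B3LYP-D3(BJ)/def2-TZVP is -11.8 kcal/mol; the difference, 1.1 kcal/mol, is inside the margin; taken over unchanged, the value at B3LYP-D3(BJ)/def2-SVP would lie 15.6 kcal/mol from the one at B3LYP-D3(BJ)/def2-TZVP; a step beyond the span's end nearer the median can still lie inside the margin, which is the span's longer side.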